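`C/[CH:5]=[N+:4]1\CCC(=O)[N-:1]1.C/[CH:2]=[N:6]/C`

Let us start at the board with what sits on the reacting atoms. In the partner with the ring, C5 carries a methyl group and a hydrogen and is double-bonded to N4, which bears the formal positive charge. N1, with the formal negative charge, is bonded to N4 and to a carbonyl carbon, and two methylene groups link that carbonyl carbon back to N4, so N4 and N1 share a ring of five atoms. In the other partner, C2 carries a methyl group and a hydrogen and is double-bonded to N6, and N6 carries a methyl group of its own. The whole reaction on our board is `C/[CH:5]=[N+:4]1\CCC(=O)[N-:1]1.C/[CH:2]=[N:6]/C>>C[C@@H:5]1[N:4]2CCC(=O)[N:1]2[N:6](C)[C@H:2]1C`.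

Reading across, C5-C2 forms and N1-N6 forms, and a new ring closes through C5, N4, N1, N6 and C2. C5-N4 drops to a single bond, and C2-N6 drops to a single bond. As drawn, from left to right, this step is a 1,3-dipolar cycloaddition of an azomethine imine to an imine. This way round is one of two ways in which these two partners could add; calculation alone does not settle which way such partners take in an experiment.

The saddle point we are looking at is the exo one. We locate it, and the minima on both sides, at B3LYP-D3(BJ)/def2-SVP in gas phase, and every other level on our list is a single point on those geometries. How high is the saddle point at that level? How far does the number differ from level to level on the same geometries? And what of the reaction energy?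

One convention for the board: what follows is electronic energy at B3LYP-D3(BJ)/def2-SVP in the gas phase, with each barrier counted from the separated molecules, wherever nothing else is named.

We take the shifts ahead of the barriers themselves. Changing the basis set and keeping the functional, we find that with B3LYP-D3(BJ)/def2-SVP as the reference, B3LYP-D3(BJ)/def2-TZVP//B3LYP-D3(BJ)/def2-SVP gives a barrier, counted from the separated molecules, that is 5.5 kcal/mol higher, in electronic energy in the gas phase. Now we change the functional and keep the basis set, and with B3LYP-D3(BJ)/def2-SVP as the reference, ωB97X-D/def2-SVP//B3LYP-D3(BJ)/def2-SVP gives a barrier, counted from the separated molecules, that is 1.3 kcal/mol higher, in electronic energy in the gas phase. That new functional then goes onto another basis set, where with B3LYP-D3(BJ)/def2-SVP as the reference, ωB97X-D/6-311+G(d,p)//B3LYP-D3(BJ)/def2-SVP gives a barrier, counted from the separated molecules, that is 4.0 kcal/mol higher, in electronic energy in the gas phase. On that same basis set we bring in a further functional, and with B3LYP-D3(BJ)/def2-SVP as the reference, M06-2X/6-311+G(d,p)//B3LYP-D3(BJ)/def2-SVP gives a barrier, counted from the separated molecules, that is 4.6 kcal/mol higher, in electronic energy in the gas phase. One more functional ends the round, on the basis set of our opening shift, and with B3LYP-D3(BJ)/def2-SVP as the reference, ωB97M-V/def2-TZVP//B3LYP-D3(BJ)/def2-SVP gives a barrier, counted from the separated molecules, that is 5.8 kcal/mol higher, in electronic energy in the gas phase.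

Now the barriers themselves, in that order of levels. Our list opens with a 19.0 kcal/mol barrier at B3LYP-D3(BJ)/def2-SVP in the gas phase, in electronic energy, above the separated molecules. The entry beneath it is a 24.5 kcal/mol barrier at B3LYP-D3(BJ)/def2-TZVP//B3LYP-D3(BJ)/def2-SVP in the gas phase, in electronic energy, above the separated molecules. We then write down a 20.3 kcal/mol barrier at ωB97X-D/def2-SVP//B3LYP-D3(BJ)/def2-SVP in the gas phase, in electronic energy, above the separated molecules. Beneath that stands a 23.0 kcal/mol barrier at ωB97X-D/6-311+G(d,p)//B3LYP-D3(BJ)/def2-SVP in the gas phase, in electronic energy, above the separated molecules. The next line on the board is a 23.6 kcal/mol barrier at M06-2X/6-311+G(d,p)//B3LYP-D3(BJ)/def2-SVP in the gas phase, in electronic energy, above the separated molecules. The list closes with a 24.8 kcal/mol barrier at ωB97M-V/def2-TZVP//B3LYP-D3(BJ)/def2-SVP in the gas phase, in electronic energy, above the separated molecules.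

Now the reaction energies, in the same order of levels. The calculation opens this column with a -14.1 kcal/mol reaction energy at B3LYP-D3(BJ)/def2-SVP in the gas phase, in electronic energy, between the separate, relaxed molecules of the two sides. Beneath it we write a -5.1 kcal/mol reaction energy at B3LYP-D3(BJ)/def2-TZVP//B3LYP-D3(BJ)/def2-SVP in the gas phase, in electronic energy, between the separate, relaxed molecules of the two sides. The next two entries are a -22.6 kcal/mol reaction energy at ωB97X-D/def2-SVP//B3LYP-D3(BJ)/def2-SVP in the gas phase, in electronic energy, between the separate, relaxed molecules of the two sides and a -16.2 kcal/mol reaction energy at ωB97X-D/6-311+G(d,p)//B3LYP-D3(BJ)/def2-SVP in the gas phase, in electronic energy, between the separate, relaxed molecules of the two sides. The column ends with a -15.3 kcal/mol reaction energy at M06-2X/6-311+G(d,p)//B3LYP-D3(BJ)/def2-SVP in the gas phase, in electronic energy, between the separate, relaxed molecules of the two sides and a -15.9 kcal/mol reaction energy at ωB97M-V/def2-TZVP//B3LYP-D3(BJ)/def2-SVP in the gas phase, in electronic energy, between the separate, relaxed molecules of the two sides.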